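`C/[N+:7]([CH2-:3])=[CH:8]/[C:6](C)=O.C/[CH:5]=[CH:2]\C(F)(F)F`

Both reactions use the same alkene, `C/[CH:5]=[CH:2]\C(F)(F)F`, which carries a methyl group on C5 and a trifluoromethyl group on C2. Both also use the same frame in the dipole: a methylene end C3, a nitrogen N7 bearing a methyl group, and a carbon C8 doubly bonded to that nitrogen. In each reaction C8-C2 and C3-C5 form, and the atoms C3, N7, C8, C2 and C5 close a ring of five atoms. The acetyl member is drawn as `C/[N+:7]([CH2-:3])=[CH:8]/[C:6](C)=O.C/[CH:5]=[CH:2]\C(F)(F)F>>C[N:7]1[CH2:3][C@H:5](C)[C@H:2](C(F)(F)F)[C@H:8]1[C:6](C)=O`. The ethyl member starts from the dipole `[CH2-]/[N+](C)=C\CC` and the same alkene.

The one change is the group on C8, acetyl in the one reaction and ethyl in the other. C8 gains a bond in the reaction: the varied group stands directly on a reacting atom, whereas C3, the other end of the dipole, carries hydrogens alone. Three questions are open. What does this change do to the barrier? How far has each new bond come at the transition state? Where does the step end?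

Throughout, energies are given in electronic energy at ωB97M-V/def2-TZVP//B3LYP-D3(BJ)/def2-SVP in the gas phase and a barrier is counted from the separated molecules, unless something else is named. On the barrier, the calculation finds that from the acetyl member to the ethyl member the barrier in electronic energy above the separated molecules at ωB97M-V/def2-TZVP//B3LYP-D3(BJ)/def2-SVP in the gas phase goes down by 4.9 kcal/mol, from 2.2 kcal/mol to -2.7 kcal/mol.

Now the transition states, where the bond orders are of Wiberg's kind, in the IAO basis, at B3LYP-D3(BJ)/def2-SVP. C8-C2 joins the atom that carries the varied group to C2 of the alkene. How far has this bond come in each member? In the calculation, the share of its change in bond order that C8-C2 has made at the transition state of the ethyl member, 15%, is smaller than that at the transition state of the acetyl member, 21%. C3-C5 lies at the other end of the dipole, with N7 between C3 and C8. What about this bond? The optimised structures show that the share of its change in bond order that C3-C5 has made at the transition state of the ethyl member, 20%, is smaller than that at the transition state of the acetyl member, 35%. Within the ethyl member, at the transition state of the ethyl member, C3-C5 and C8-C2 are about equally far along. How evenly do the two bonds change in each member? The synchronicity at the transition state of the acetyl member, 0.75, is smaller than that at the transition state of the ethyl member, 0.86. Along the path, the transition state is early in both members.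

Where does each reaction end? The reaction energy in electronic energy between the separate, relaxed molecules of the two sides at ωB97M-V/def2-TZVP//B3LYP-D3(BJ)/def2-SVP in the gas phase for the ethyl member, -74.8 kcal/mol, is lower than that for the acetyl member, -58.7 kcal/mol.

One quantity remains, taken over both forming bonds. The mean share of their change in bond order that the two forming bonds have made at the transition state of the ethyl member, 18%, is smaller than that at the transition state of the acetyl member, 28%. Does the mean share of change in the forming bonds go along with the barrier in this pair? In this pair the lower barrier in electronic energy above the separated molecules at ωB97M-V/def2-TZVP//B3LYP-D3(BJ)/def2-SVP in the gas phase goes with the smaller mean share of their change in bond order that the two forming bonds have made at the transition state.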